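`C[N:7]([C:1](C(F)F)=[O:9])[SiH:2](C)C>>C/[N:7]=[C:1](\C(F)F)[O:9][SiH:2](C)C`

`C[N:7]([C:1](c1cccc(C#N)c1)=[O:9])[SiH:2](C)C>>C/[N:7]=[C:1](\c1cccc(C#N)c1)[O:9][SiH:2](C)C`

As drawn, from left to right, either reaction is a 1,3-shift of a silyl group from nitrogen to oxygen.

Same in both: the reacting core. Each reactant is an amide whose nitrogen, N7, carries a methyl group and a dimethylsilyl group, with Si2 bonded to N7. N7 is also bonded to the carbonyl carbon C1, and C1 is double-bonded to the oxygen O9, so the silyl group crosses the chain N7, C1, O9. Si2 carries two methyl groups and one hydrogen, and these stay on it throughout. In both reactions the Si2-O9 bond forms and the Si2-N7 bond breaks. As drawn, N7-C1 rises to a double bond and C1-O9 drops to a single bond.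

The one thing changed is the group on C1. C1 neither gains nor loses a bond as drawn, and it keeps its three neighbours. It stands next to both N7 and O9, the atoms that lose and gain the bond to Si2. In the difluoromethyl member the group is a carbon bearing two fluorines and one hydrogen, bonded directly to C1. In the 3-cyanophenyl member it is a benzene ring bonded to C1 through one ring carbon, with the cyano group meta to that carbon.

Each product is a silyl imidate: methyl on N7, dimethylsilyl on O9, and the varied group still on C1.

The barriers are given at B3LYP-D3(BJ)/def2-SVP, in the gas phase, all of them; the zero of both barriers is the reactant at its lowest located minimum; no lower barrier is named where the two lie within 1.0 kcal/mol; one set of geometries, from B3LYP-D3(BJ)/def2-SVP, serves both kinds of energy, and the harmonic frequencies come from there too; for the free energies every molecule counts as an ideal gas at 1 atm and 298.15 K.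

In electronic energy one finds a barrier of 18.4 kcal/mol for the difluoromethyl member and of 15.0 kcal/mol for the 3-cyanophenyl member: the 3-cyanophenyl member has the lower barrier, by 3.4 kcal/mol.

For the difluoromethyl member the barrier in free energy is 17.2 kcal/mol, for the 3-cyanophenyl member it is 15.0 kcal/mol; the gap is 2.2 kcal/mol, and the lower barrier is the 3-cyanophenyl member's.

Between electronic energy and free energy the two barriers move by -1.2 kcal/mol (the difluoromethyl member) and 0.0 kcal/mol (the 3-cyanophenyl member); the gap, the 3-cyanophenyl member's barrier less the difluoromethyl member's, goes from -3.4 kcal/mol to -2.2 kcal/mol: a move of 1.2 kcal/mol.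

Over 236 counted pairs, made of 163 reactions of this class, by size, the median move is 0.6 kcal/mol for a barrier and 0.5 kcal/mol for a gap, and eight gaps of ten move by 1.2 kcal/mol or less; where the gap is called in electronic energy, in 158 pairs, the order holds in free energy in 127, turns in 2 and is too close to call in 29; this pair is one of those counted.

Turning to a further pair of the class, the gap in free energy is estimated as the gap in electronic energy, plus or minus 1.2 kcal/mol in eight cases of ten; against a gap's 0.5 kcal/mol, a barrier's own median move is 0.6 kcal/mol: more, but not twice as much; none of these numbers says how accurate the harmonic treatment is.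

Here the gap moves by 1.2 kcal/mol, which is within the allowance of 1.2 kcal/mol; the pair's order holds: the 3-cyanophenyl member has the lower barrier in electronic energy and in free energy.

How often such an estimate holds was counted on some computed cases of the class; for further cases it may hold less often.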